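What sits on and next to the reacting atoms of `C/[N:1]=[C:4](\N)[C:6](C)(C)[C:9]#N>>C[N:1]([C:9]#N)[C:4](N)=[C:6](C)C`? On the left stands an amidine. N1 carries a methyl group and a double bond to C4. C4 carries an amino group, and its third neighbour is C6. C6 has four carbon neighbours: two methyl groups, C4 and C9. C9 is the carbon of a cyano group, joined by its triple bond to a nitrogen that bears nothing else.

Steps of two public data sets, computed anew, with the same pattern of forming, breaking and order-changing bonds between the same elements make up its class.

How many molecules take part? One molecule stands on each side of the arrow, and the two sides hold the same atoms, so the step is a rearrangement of a single molecule.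

Which bonds change, and between which atoms? N1-C9 forms. C6-C9 breaks. These two are the only bonds that appear or vanish, so the cyano group changes its point of attachment from C6 to N1, and the triple bond inside it is drawn on both sides. C6-C4 rises to a double bond. C4-N1 drops to a single bond.

What is new in the product? It is a cyanamide, `C[C:6](C)=[C:4](N)[N:1](C)[C:9]#N`. N1 now bears three groups: the methyl group, C4 and the cyano group. C6 now has three neighbours, its two methyl groups and C4, across the new double bond. The amino group stays on C4, and every hydrogen stays on its atom.

What shape do the reacting atoms take on the way? At the saddle point, N1, C4, C6 and C9 form a ring of four atoms.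

Both barriers are electronic energies in the gas phase, counted from the minimum at the reactant end of the path, on geometries from B3LYP-D3(BJ)/def2-SVP. 59.9 kcal/mol at M06-2X/def2-TZVP, 59.8 kcal/mol at ωB97M-V/def2-TZVP: this step's barrier moves by -0.1 kcal/mol between the two. The 282 steps of its class computed alike show -0.1 kcal/mol in the median for that change, eight of ten between -0.8 kcal/mol and +1.0 kcal/mol: this step lies inside that span. Between M06-2X/def2-TZVP and ωB97M-V/def2-TZVP the class's median move is small, -0.1 kcal/mol: on a next step of this class computed alike it is the allowance that counts: 1.1 kcal/mol around the barrier at M06-2X/def2-TZVP with the median added, as in eight of ten or more of these steps. For this step too the sum came within the allowance: 59.8 kcal/mol, 0.0 kcal/mol from its barrier at ωB97M-V/def2-TZVP; with nothing added the two barriers lie 0.1 kcal/mol apart; this step is one of the 282 steps counted.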